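The reaction as drawn is `Clc1ccccc1[C:9]#[N+:1][O-:6].C[C:8]#[C:2]Br>>C[c:8]1[c:9](-c2ccccc2Cl)[n:1][o:6][c:2]1Br`. C9, the carbon end of the dipole, bears a phenyl ring with a chlorine at the ortho position, and N1 links it to the terminal oxygen O6. N1 carries the formal positive charge and O6 the formal negative one. On the other partner, C8 carries a methyl group and C2 a bromine atom, with a triple bond between them. As drawn, from left to right, this step is a 1,3-dipolar cycloaddition of a nitrile oxide to an alkyne. C9-C8 and O6-C2 are the new bonds. The drawn product holds a five-membered ring with nitrogen and oxygen side by side.

How high should the barrier of such a pair be? The forecaster reasoned that the chlorinated ring would leave the dipole somewhat less reactive than an aliphatic one. The forecaster thought that an internal alkyne would be a slower partner than a terminal one. One would expect from this a barrier somewhat above those of terminal alkynes, still within the range of easy thermal additions. The forecaster argued that the dipole and the alkyne would trade pi bonds for two sigma bonds and a heteroaromatic ring. The forecaster expected a negative reaction energy from that trade, with added conjugation of the aryl group.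

For the energies that follow, here the level is ωB97M-V/def2-TZVP//B3LYP-D3(BJ)/def2-SVP in the gas phase, energies are told in electronic energy and a barrier is measured from the separated molecules, save where something else is named. The saddle point carries a 17.3 kcal/mol barrier at ωB97M-V/def2-TZVP//B3LYP-D3(BJ)/def2-SVP in the gas phase, in electronic energy, above the separated molecules. The blind forecast of 15.0 kcal/mol for the barrier in electronic energy above the separated molecules at ωB97M-V/def2-TZVP//B3LYP-D3(BJ)/def2-SVP in the gas phase lies 2.3 kcal/mol under the calculated value.

The other kinds of energy come next. Zero-point correction yields a 17.9 kcal/mol barrier at ωB97M-V/def2-TZVP//B3LYP-D3(BJ)/def2-SVP in the gas phase, in electronic energy with zero-point energy, above the separated molecules. Enthalpy stands at a 17.6 kcal/mol barrier at ωB97M-V/def2-TZVP//B3LYP-D3(BJ)/def2-SVP in the gas phase, in enthalpy, above the separated molecules. The harmonic treatment shows a 29.7 kcal/mol barrier at ωB97M-V/def2-TZVP//B3LYP-D3(BJ)/def2-SVP in the gas phase, in free energy (harmonic, 1 atm), above the separated molecules. The low-mode treatment gives a 30.6 kcal/mol barrier at ωB97M-V/def2-TZVP//B3LYP-D3(BJ)/def2-SVP in the gas phase, in free energy (low modes after Grimme, 1 atm), above the separated molecules. The standard state of a free energy for dissolved species is unit molarity, the reference concentration for every species in the reaction. On that standard state, the harmonic treatment shows a 27.9 kcal/mol barrier at ωB97M-V/def2-TZVP//B3LYP-D3(BJ)/def2-SVP in the gas phase, in free energy (harmonic, 1 M), above the separated molecules. The low-mode treatment there comes to a 28.7 kcal/mol barrier at ωB97M-V/def2-TZVP//B3LYP-D3(BJ)/def2-SVP in the gas phase, in free energy (low modes after Grimme, 1 M), above the separated molecules.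

Now to the other levels of theory. Keeping the structures of the saddle point and of the minima on both sides as B3LYP-D3(BJ)/def2-SVP gave them, the barrier in electronic energy above the separated molecules in the gas phase is 13.4 kcal/mol at B3LYP-D3(BJ)/def2-SVP, 15.9 kcal/mol at B3LYP-D3(BJ)/def2-TZVP, 21.2 kcal/mol at M06-2X/def2-TZVP, 17.5 kcal/mol at ωB97X-D/def2-SVP and 17.3 kcal/mol at ωB97M-V/def2-TZVP. With the functional kept, set against B3LYP-D3(BJ)/def2-SVP, B3LYP-D3(BJ)/def2-TZVP//B3LYP-D3(BJ)/def2-SVP raises the barrier, counted from the separated molecules, by 2.5 kcal/mol; both barriers are in electronic energy in the gas phase. With the basis kept, set against B3LYP-D3(BJ)/def2-SVP, ωB97X-D/def2-SVP//B3LYP-D3(BJ)/def2-SVP raises the barrier, counted from the separated molecules, by 4.1 kcal/mol; both barriers are in electronic energy in the gas phase. The last comparison concerns a third functional: set against B3LYP-D3(BJ)/def2-SVP, M06-2X/def2-TZVP//B3LYP-D3(BJ)/def2-SVP raises the barrier, counted from the separated molecules, by 7.8 kcal/mol; both barriers are in electronic energy in the gas phase.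

Now the product end of the path. The path closes with a reaction energy of -80.0 kcal/mol at ωB97M-V/def2-TZVP//B3LYP-D3(BJ)/def2-SVP in the gas phase, in electronic energy, between the minima at the two ends of the path. The same path shows a reaction energy of -72.9 kcal/mol at B3LYP-D3(BJ)/def2-SVP in the gas phase, in electronic energy, between the minima at the two ends of the path. The two sides show a reaction energy of -84.9 kcal/mol at ωB97M-V/def2-TZVP//B3LYP-D3(BJ)/def2-SVP in the gas phase, in electronic energy, between the separate, relaxed molecules of the two sides. The blind forecast of -62.0 kcal/mol for the reaction energy in electronic energy between the separate, relaxed molecules of the two sides at ωB97M-V/def2-TZVP//B3LYP-D3(BJ)/def2-SVP in the gas phase lies 22.9 kcal/mol over the calculated value.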